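The forecaster had a drawing and a list of the changing bonds to work from, along with the level and the medium, and it had no number of the calculation: no energy, no length, no bond order. The drawing is this: `COC(=O)[C@@:7]12C[C@@H](c3ncco3)[C@@H:6]([CH:9]=[CH:2]1)[O:3][C:1]2=O>>COC(=O)[C:7]1=[CH:2][CH:9]=[CH:6][C@H](c2ncco2)C1.O=[C:1]=[O:3]`. The step drawn here, read from left to right, is a retro-Diels-Alder loss of carbon dioxide from the bicyclic adduct of a 2-pyrone and an alkene.

Read the left side of the drawing with care. C7 carries the ester group and is joined to C1, the carbonyl carbon of the lactone. C1 is joined to O3 and O3 is joined to C6, so C1 and O3 bridge C7 and C6. The ring of carbon atoms they span is six-membered. C2 and C9 share the double bond of that ring, and the oxazole ring stands on the ring carbon next to C6. As drawn, two bonds break, C7-C1 and C6-O3. C1 leaves with O3 and its carbonyl oxygen as carbon dioxide, and O3-C1 rises to a double bond on the way. In the remaining ring, C7-C2 rises to a double bond, C9-C6 rises to a double bond and C2-C9 drops to a single bond. The ester group then sits on one end of a diene.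

From this much, the forecaster thought that the two breaking bonds should differ at the saddle point. It reasoned that C6-O3 should be the more advanced bond, in the mistaken belief that a carbon-oxygen bond is intrinsically the weaker one, though a typical carbon-oxygen single bond is about as strong as a carbon-carbon one, or slightly stronger. It argued that the oxygen could take electron density toward the departing carbonyl. C7-C1 was expected to trail somewhat. The forecaster guessed a length for each bond on that reasoning, and it judged that C7-C1 would stay the longer of the two. The forecaster pictured both bonds partly stretched and the product geometry not yet reached, and it concluded that the transition state would be central. The forecaster reasoned that the developing p orbital on C7 should draw on conjugation with the ester carbonyl, and it argued that this should lower the cost of the step modestly. The forecaster guessed its barrier on that footing.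

Now to the optimised structures, starting with the carbon-carbon bond. The calculation sets out from C7-C1 at 1.54 Å at the reactant end of the path and arrives at C7-C1 at 1.84 Å at the transition state. The forecast of 2.30 Å for C7-C1 came out 0.46 Å too long.

The carbon-oxygen bond is the other one to look at, and here the path runs from C6-O3 at 1.45 Å at the reactant end of the path to C6-O3 at 2.12 Å at the transition state. The forecast of 2.02 Å for C6-O3 came out 0.10 Å too short, which counts as a hit.

Lengths alone leave open how far each bond has come. Charges are IAO charges and bond orders are Wiberg bond orders in the IAO basis, at B3LYP-D3(BJ)/def2-SVP. The two breaking bonds show C7-C1 with a bond order of 0.54 at the transition state and C6-O3 with a bond order of 0.29. In the ring, the calculation shows C7-C2 with a bond order of 1.24, C9-C6 with a bond order of 1.41 and C2-C9 with a bond order of 1.47. The departing carbon dioxide has O3-C1 with a bond order of 1.51.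

How far have the two breaking bonds come? C7-C1 has made 41% of its change in bond order, and C6-O3 has made 68% of its change in bond order. The two breaking bonds have made 54% of their change in bond order on average, with a synchronicity of 0.75 at the transition state. The blind forecast that the transition state would be central holds: the saddle point is central.

On the route itself, the path has a single stage. Along the path C6-O3 changes before C7-C1.

That leaves the energy of the step. Energies are given in electronic energy at ωB97M-V/def2-TZVP//B3LYP-D3(BJ)/def2-SVP in the gas phase, unless something else is named, and a barrier is counted from the minimum at the reactant end of the path. For the whole step the calculation has a -8.7 kcal/mol reaction energy in electronic energy between the minima at the two ends of the path at ωB97M-V/def2-TZVP//B3LYP-D3(BJ)/def2-SVP in the gas phase. On its way out, the lactone has to pass a barrier in electronic energy above the minimum at the reactant end of the path at ωB97M-V/def2-TZVP//B3LYP-D3(BJ)/def2-SVP in the gas phase that comes to 37.1 kcal/mol. The blind forecast of 32.0 kcal/mol for the barrier in electronic energy above the minimum at the reactant end of the path at ωB97M-V/def2-TZVP//B3LYP-D3(BJ)/def2-SVP in the gas phase came out 5.1 kcal/mol too low.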